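Student: How does `C[CH:5]=O` couple with `[CH:4]#[C:9][CH2:7]C` to give `CC=C=CC(C)=O` and `[H][H]`, and where along the way does the energy peak?

Start with what the drawing shows. In the aldehyde, C5 carries a methyl group, the carbonyl oxygen and the hydrogen H5. In the alkyne, C4 is the terminal carbon of the triple bond, C9 is its inner carbon, and C7 is the neighbouring saturated carbon, which bears a methyl group and the hydrogen H7. With labels the whole change is `C[CH:5]=O.C[CH2:7][C:9]#[CH:4]>>C[C:5](=O)[CH:4]=[C:9]=[CH:7]C.[H][H]`. Two bonds form, namely C4-C5 and H7-H5. Two bonds break, namely C5-H5 and C7-H7. C9-C4 drops to a double bond and C7-C9 rises to a double bond, so the alkyne ends as an allene attached to a ketone. At the transition state the reacting atoms form a ring of six atoms.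

What would one expect from the structures alone? The forecaster reasoned that the two hydrogens carry no charge that would help them meet. It thought that the new bond between them would pay back only once both hydrogens are displaced, and that the bond from the aldehyde carbon to its hydrogen should be strong. The forecaster judged that the carbonyl group and the methyl group on C7 would give some help, but it thought neither effect would count for much. The barrier was therefore expected to be very high. The forecaster assumed that making an allenyl ketone and free hydrogen from two stable molecules would cost energy, so it expected a late transition state. The forecaster pictured the attack of C4 on C5 as the opening move, and it expected H7 to leave C7 only afterwards. The path should then run in two stages through its single saddle, the forecaster thought, with carbon-carbon bonding and then hydrogen transfer.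

Now walk along the computed path. Two conventions come in here: energies are given in electronic energy at B3LYP-D3(BJ)/def2-SVP in the gas phase, unless something else is named, and a barrier is counted from the complex of the two partners. Also, by bond order is meant the Wiberg bond order in the IAO basis, by charge the IAO charge.

Look at the top of the profile and at all four forming and breaking bonds of the ring there: at 48% of the stretch of the path in which the bonds change the electronic energy at B3LYP-D3(BJ)/def2-SVP in the gas phase is 59.2 kcal/mol above the complex of the two partners, with H7-H5 at 1.02 Å (bond order 0.39), C4-C5 at 1.81 Å (0.58), C5-H5 at 1.39 Å (0.49), C7-H7 at 1.46 Å (0.41). This is the saddle point itself, and the climb to it is a barrier of 59.2 kcal/mol in electronic energy above the complex of the two partners at B3LYP-D3(BJ)/def2-SVP in the gas phase. On the same geometries the second method yields a barrier of 69.0 kcal/mol in electronic energy above the complex of the two partners at ωB97M-V/def2-TZVP//B3LYP-D3(BJ)/def2-SVP in the gas phase. As for the height, the blind forecast of 78.0 kcal/mol for the barrier in electronic energy above the complex of the two partners at B3LYP-D3(BJ)/def2-SVP in the gas phase lies 18.8 kcal/mol over the calculated value. On the location of the saddle, the blind forecast that the transition state would be late does not hold: judged by how far the bond changes have come, the transition state is central.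

Next, ask about the sequence of the bond changes. The forecast that C4-C5 would change before C7-H7 along the path stays open: the calculation does not settle it. Regarding the form of the path, the forecast that the path would run in two stages does not hold: the path runs in one stage.

Finally, go to the product end and look at the hydrogen molecule and the link between the two carbon skeletons: at 98% of the stretch of the path in which the bonds change the electronic energy at B3LYP-D3(BJ)/def2-SVP in the gas phase is 21.5 kcal/mol above the complex of the two partners, with H7-H5 at 0.76 Å (bond order 0.95), C4-C5 at 1.58 Å (0.90), C5-H5 at 2.20 Å (0.02), C7-H7 at 2.10 Å (0.02).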